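In `C[C:1](=[O:3])[N:6](C)[CH:9](C)C>>C/[C:1]([O:3][CH:9](C)C)=[N:6]\C`, the bond to be made is C9-O3 and the bond to be broken is C9-N6. What changes in this step is this: a carbon-oxygen bond forms, a carbon-nitrogen bond breaks, a carbon-nitrogen single bond becomes a double bond and a carbon-oxygen double bond becomes a single bond; the class of this step holds steps that start from one molecule, taken from two public data sets and computed anew, that share one pattern of such changes with it. Of a structure only the changing bonds, and which of them have an atom in common, decide on membership; 10 non-hydrogen atoms is the largest member's size. The reactant is a neutral tertiary amide with no ring. The carbonyl carbon C1 is double-bonded to O3 and carries a methyl group besides N6. N6 has three carbon neighbours and no hydrogen: C1, a methyl group and C9. C9 is the branching carbon of an isopropyl group and bears two methyl groups and one hydrogen. O3, at the other end of the amide unit, has C1 as its one neighbour and lies two bonds from N6. At the saddle point C1, O3, C9 and N6 form a ring of four atoms. The product is an imidate, an isomer of the reactant: the new C9-O3 bond puts the isopropyl group on oxygen, C1-O3 drops to a single bond, and N6-C1 rises to a double bond, which leaves N6 bearing its methyl group and C1 bearing its methyl group and O3. As drawn, the methyl group on N6 stands on the same side of that double bond as the methyl group on C1. Barriers from the minimum at the reactant end of the path, in electronic energy, in the gas phase, on geometries optimised at B3LYP-D3(BJ)/def2-SVP. Between B3LYP-D3(BJ)/def2-SVP and ωB97M-V/def2-TZVP this step's barrier moves by +2.6 kcal/mol: from 65.2 kcal/mol to 67.8 kcal/mol. The 122 steps of its class computed alike show -1.3 kcal/mol in the median for that change, eight of ten between -2.6 kcal/mol and +2.0 kcal/mol: this step lies over the upper end of that span. The class moves by -1.3 kcal/mol in the median, by less than its allowance; on a single step the median may help or not; for a next step of this class computed alike, add the class's median to its barrier at B3LYP-D3(BJ)/def2-SVP and allow 3.3 kcal/mol either way for the barrier at ωB97M-V/def2-TZVP: in the class itself that held for eight of ten or more of the steps. With nothing added this step's barriers at B3LYP-D3(BJ)/def2-SVP and at ωB97M-V/def2-TZVP lie 2.6 kcal/mol apart; once the median is added the distance is 3.9 kcal/mol (the sum: 63.9 kcal/mol): outside the allowance; on this step the median added makes the miss larger, not smaller. This step belongs to the 122 steps counted.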